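A: Two bonds are at stake in `C[C:4](=O)[N:3](C)/[CH:5]=[N:8]/C1OCCO1>>C[C:4](=O)[N:8](C1OCCO1)/[CH:5]=[N:3]/C`: C4-N8 forms and C4-N3 breaks. As drawn, from left to right, this step is a 1,3-shift of an acyl group between the two nitrogens of an amidine.

B: And the carbon between the two nitrogens?

A: C5 stays bonded to both. N3-C5 rises to a double bond and C5-N8 drops to a single bond. The methyl group stays on N3, the ring with its two oxygens stays on N8, and the acetyl group crosses from N3 to N8.

B: Where do the geometries come from?

A: The saddle point and the minima on both sides were optimised at B3LYP-D3(BJ)/def2-SVP. Every other level is a single point on those geometries.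

B: Then two questions are open. How high is the barrier at each level, and how far does each number differ from the one at the geometry's own level?

A: Start with the geometry's own level. The level is B3LYP-D3(BJ)/def2-SVP in the gas phase and the energies are given in electronic energy, unless something else is named; a barrier is counted from the reactant at its lowest located minimum. For this saddle point the calculation gives a 38.7 kcal/mol barrier at B3LYP-D3(BJ)/def2-SVP in the gas phase, in electronic energy, above the reactant at its lowest located minimum.

B: And the product side?

A: Next comes a reaction energy of 4.9 kcal/mol at B3LYP-D3(BJ)/def2-SVP in the gas phase, in electronic energy, between the reactant and the product, each at its lowest located minimum.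

B: What does B3LYP/def2-SVP give, on the same basis set?

A: That single point yields a 39.8 kcal/mol barrier at B3LYP/def2-SVP//B3LYP-D3(BJ)/def2-SVP in the gas phase, in electronic energy, above the reactant at its lowest located minimum. Beside it stands a reaction energy of 5.5 kcal/mol at B3LYP/def2-SVP//B3LYP-D3(BJ)/def2-SVP in the gas phase, in electronic energy, between the reactant and the product, each at its lowest located minimum. Going from B3LYP-D3(BJ)/def2-SVP to B3LYP/def2-SVP//B3LYP-D3(BJ)/def2-SVP, in electronic energy in the gas phase, raises the barrier, counted from the reactant at its lowest located minimum, by 1.1 kcal/mol.

B: Then ωB97X-D/def2-SVP, another functional on that basis set?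

A: Yes. Here the saddle point comes out with a 38.6 kcal/mol barrier at ωB97X-D/def2-SVP//B3LYP-D3(BJ)/def2-SVP in the gas phase, in electronic energy, above the reactant at its lowest located minimum. Its companion is a reaction energy of 5.2 kcal/mol at ωB97X-D/def2-SVP//B3LYP-D3(BJ)/def2-SVP in the gas phase, in electronic energy, between the reactant and the product, each at its lowest located minimum. Going from B3LYP-D3(BJ)/def2-SVP to ωB97X-D/def2-SVP//B3LYP-D3(BJ)/def2-SVP, in electronic energy in the gas phase, moves the barrier, counted from the reactant at its lowest located minimum, by 0.1 kcal/mol, which counts as about the same.

B: And the last single point?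

A: This single point delivers a 41.2 kcal/mol barrier at M06-2X/6-311+G(d,p)//B3LYP-D3(BJ)/def2-SVP in the gas phase, in electronic energy, above the reactant at its lowest located minimum. With it goes a reaction energy of 5.2 kcal/mol at M06-2X/6-311+G(d,p)//B3LYP-D3(BJ)/def2-SVP in the gas phase, in electronic energy, between the reactant and the product, each at its lowest located minimum. Going from B3LYP-D3(BJ)/def2-SVP to M06-2X/6-311+G(d,p)//B3LYP-D3(BJ)/def2-SVP, in electronic energy in the gas phase, raises the barrier, counted from the reactant at its lowest located minimum, by 2.5 kcal/mol.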